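Let us begin with the ring of six reacting atoms and put the whole step on the board: `Br/[CH:2]=[CH:8]/[CH:7]=[CH2:3].O=C1NC(=O)[CH:4]=[CH:9]1>>O=C1NC(=O)[C@@H:4]2[C@@H:2](Br)[CH:8]=[CH:7][CH2:3][C@H:9]12`. Going round that ring we meet C2, C8, C7 and C3 of the diene, then C9 and C4 of the dienophile, and C2 carries the bromine. Two bonds form, C3-C9 and C2-C4. C3-C7, C8-C2 and C9-C4 each drop to a single bond, and C7-C8 rises to a double bond. The step drawn here, read from left to right, is a Diels-Alder reaction. The transition state in the calculation is exo.

How high is this saddle point, and what do we mean when we say "the barrier"? Which kind of energy do we quote, and from which starting point do we count? Let us fix our terms: here the level is ωB97M-V/def2-TZVP//B3LYP-D3(BJ)/def2-SVP in the gas phase, energies are told in electronic energy and a barrier is measured from the separated molecules, save where something else is named. For the bare electronic energy, the calculation gives a barrier of 16.4 kcal/mol above the separated molecules, in electronic energy at ωB97M-V/def2-TZVP//B3LYP-D3(BJ)/def2-SVP in the gas phase.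

Now we walk through the kinds of energy, one at a time, and keep the separated molecules as our zero. With the zero-point energy included, we have a barrier of 18.1 kcal/mol above the separated molecules, in electronic energy with zero-point energy at ωB97M-V/def2-TZVP//B3LYP-D3(BJ)/def2-SVP in the gas phase. Enthalpy comes next, with a barrier of 17.3 kcal/mol above the separated molecules, in enthalpy at ωB97M-V/def2-TZVP//B3LYP-D3(BJ)/def2-SVP in the gas phase. Then we turn to free energy and write down a barrier of 31.0 kcal/mol above the separated molecules, in free energy (harmonic, 1 atm) at ωB97M-V/def2-TZVP//B3LYP-D3(BJ)/def2-SVP in the gas phase. Treating the low modes after Grimme, the calculation arrives at a barrier of 31.6 kcal/mol above the separated molecules, in free energy (low modes after Grimme, 1 atm) at ωB97M-V/def2-TZVP//B3LYP-D3(BJ)/def2-SVP in the gas phase.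

One more choice remains on the board. The standard state is the reference concentration of each species to which a free energy refers, and for dissolved species that reference is a concentration where a gas is referred to a pressure. On the molar standard state, the harmonic treatment yields a barrier of 29.1 kcal/mol above the separated molecules, in free energy (harmonic, 1 M) at ωB97M-V/def2-TZVP//B3LYP-D3(BJ)/def2-SVP in the gas phase. The treatment of the low modes after Grimme on that same standard state yields a barrier of 29.7 kcal/mol above the separated molecules, in free energy (low modes after Grimme, 1 M) at ωB97M-V/def2-TZVP//B3LYP-D3(BJ)/def2-SVP in the gas phase.

From where else can we count? Starting from the complex that the two partners form, the electronic energy gives a barrier of 17.9 kcal/mol above the complex of the two partners, in electronic energy at ωB97M-V/def2-TZVP//B3LYP-D3(BJ)/def2-SVP in the gas phase. In free energy, the same saddle point has a barrier of 21.2 kcal/mol above the complex of the two partners, in free energy (low modes after Grimme, 1 M) at ωB97M-V/def2-TZVP//B3LYP-D3(BJ)/def2-SVP in the gas phase. Counted from the complex of the two partners the barrier in electronic energy at B3LYP-D3(BJ)/def2-SVP in the gas phase is 3.2 kcal/mol higher than counted from the separated molecules. Keep basis-set superposition in mind: with a double-zeta basis, partners that sit close use each other's basis functions, so the complex and the saddle point both come out a few kcal/mol too low relative to the separated molecules.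

Where does the step lead? The path ends in a -48.0 kcal/mol reaction energy between the minima at the two ends of the path, in electronic energy at B3LYP-D3(BJ)/def2-SVP in the gas phase. We also note a -49.7 kcal/mol reaction energy between the minima at the two ends of the path, in electronic energy at ωB97M-V/def2-TZVP//B3LYP-D3(BJ)/def2-SVP in the gas phase.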